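Notes to self on this step, as drawn: `C[C@@H:6]1[CH:9]=[C:1](OC(F)(F)F)[CH2:4][N:5]=[N:2]1>>C/[CH:6]=[CH:9]\[C:1](OC(F)(F)F)=[CH2:4].[N:5]#[N:2]`.

At first sight the forecaster thought that this ring would come apart across its two carbon-nitrogen single bonds and let dinitrogen go. As drawn, from left to right, this step is a retro-Diels-Alder loss of dinitrogen from a 3,6-dihydropyridazine to a diene.

Before going on, read the drawing. The ring has six atoms, in the order C6, C9, C1, C4, N5, N2, and back to C6. C6 carries the methyl group and a hydrogen. C1 carries the trifluoromethoxy group. C4 is a methylene between C1 and N5. C9-C1 is the carbon-carbon double bond of the ring, and N5-N2 is the nitrogen-nitrogen double bond. On the way to the products C6-N2 and C4-N5 break. C6-C9 and C1-C4 each rise to a double bond, C9-C1 drops to a single bond, and N5-N2 ends as the triple bond of dinitrogen. The open chain keeps the methyl group on C6 and the trifluoromethoxy group on C1, and C4 ends as the terminal methylene.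

Back to the forecast. The forecaster reasoned that the azo unit turning into dinitrogen should make the step strongly downhill. From that the forecaster concluded that the transition state would be early. The two bonds were expected to differ in length. The forecaster argued that partial radical character should sit better on the secondary carbon C6 than on the unsubstituted C4. The trifluoromethoxy group was expected to give the C4 end only weak help through its oxygen lone pairs. The forecaster inferred that C6-N2 would be the longer bond at the transition state. It expected both bonds to be stretched past a normal carbon-nitrogen single bond. The forecaster argued that the stability of the leaving dinitrogen should keep the barrier down.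

Now to the calculation, lengths to begin with. For the bond at the methyl end, the optimised structures give a C6-N2 distance of 1.50 Å at the reactant end of the path and a C6-N2 distance of 1.81 Å at the transition state. The forecast of 2.20 Å for C6-N2 is 0.39 Å longer than the calculated value. The methylene end comes next, with a C4-N5 distance of 1.50 Å at the reactant end of the path and a C4-N5 distance of 1.89 Å at the transition state. The forecast of 2.05 Å for C4-N5 is 0.16 Å longer than the calculated value. Side by side, C6-N2 at the transition state, 1.81 Å, is shorter than C4-N5, 1.89 Å. The forecast that C6-N2 would be the longer bond does not hold.

Energies next. Here barriers are counted from the reactant at its lowest located minimum; unless something else is named they are given in electronic energy, in the gas phase, at ωB97M-V/def2-TZVP//B3LYP-D3(BJ)/def2-SVP. For the whole step the calculation has a reaction energy of -34.9 kcal/mol in electronic energy between the separate, relaxed molecules of the two sides at ωB97M-V/def2-TZVP//B3LYP-D3(BJ)/def2-SVP in the gas phase. Getting the ring open costs a 16.4 kcal/mol barrier in electronic energy above the reactant at its lowest located minimum at ωB97M-V/def2-TZVP//B3LYP-D3(BJ)/def2-SVP in the gas phase. The blind forecast of 27.0 kcal/mol for the barrier in electronic energy above the reactant at its lowest located minimum at ωB97M-V/def2-TZVP//B3LYP-D3(BJ)/def2-SVP in the gas phase lies 10.6 kcal/mol over the calculated value.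

That leaves the question of how far each bond has come at the top of the climb. For the numbers on that, charges are IAO charges and bond orders are Wiberg bond orders in the IAO basis, at B3LYP-D3(BJ)/def2-SVP. The bond order of C6-N2 at the transition state, 0.58, and that of C4-N5, 0.55, are about the same. In terms of progress, C6-N2 stands at 39% of its change in bond order at the transition state, and C4-N5 stands at 42% of its change in bond order. On average the two breaking bonds stand at 40% of their change in bond order. The carbon frame shows a C6-C9 bond order of 1.24, a C1-C4 bond order of 1.27 and a C9-C1 bond order of 1.54. The nitrogen pair carries an N5-N2 bond order of 2.37. The charge on N5 runs from -0.09 e on N5 at the reactant end of the path to -0.06 e on N5 at the transition state. The same question for N2 gives -0.10 e on N2 at the reactant end of the path and -0.06 e on N2 at the transition state.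

Last, the shape of the whole event. The path has a single stage. At the transition state, C4-N5 and C6-N2 are about equally far along. The calculation has a synchronicity of 0.95 at the transition state. The blind forecast that the transition state would be early does not hold: the transition state is central.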